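`O=[C:1]=[CH:8]F.CC[CH:5]=[O:6]`

The central carbon C1 of the ketene `O=[C:1]=[CH:8]F` carries the carbonyl oxygen and is double-bonded to C8, and C8 bears a fluorine and a hydrogen. In the aldehyde `CC[CH:5]=[O:6]` the carbonyl carbon C5 bears an ethyl group and a hydrogen, and its oxygen is O6. The product `CC[C@H:5]1[O:6][C:1](=O)[C@@H:8]1F` is a four-membered lactone. Two bonds form on the way to it: C8-C5 forms and C1-O6 forms. In the same step C8-C1 drops to a single bond, and C5-O6 drops to a single bond.

From the structures the forecaster reasoned that C1 would be strongly electrophilic and that O6 would act as the nucleophile. The forecaster argued that the fluorine on C8 would make the ketene more electrophilic. C8 and C5 were thought to be two electron-poor centres that would have to wait for charge to shift, a mistake in the case of C8, which is the nucleophilic carbon of the ketene. The forecaster expected the ketene fragment to gain enolate character at C8 and the aldehyde fragment to gain oxocarbenium character at C5. On this reasoning C1-O6 should change before C8-C5. The forecaster pictured a single transition state on a path in two stages. O6 would reach C1 in the first stage, and C8 would swing toward C5 in the second. The transition state should be central, with C1-O6 advanced and C8-C5 still long. The forecaster judged that the step would pay for the lack of any acid to activate the aldehyde.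

The path can now be followed from the reactant end. The level is B3LYP-D3(BJ)/def2-SVP in the gas phase and the energies are given in electronic energy, unless something else is named; a barrier is counted from the complex of the two partners. The bond orders are of Wiberg's kind, in the IAO basis. Where does the transition state lie? The transition state lies at 25% of the stretch of the path in which the bonds change. The two bonds that form are the thing to look at there: 25% into the stretch of the path in which the bonds change, the electronic energy at B3LYP-D3(BJ)/def2-SVP in the gas phase stands at 14.9 kcal/mol above the complex of the two partners; C8-C5 is 2.45 Å long (bond order 0.22), C1-O6 is 1.79 Å long (0.42). The blind forecast that the transition state would be central does not hold: judged by how far the bond changes have come, the transition state is early.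

How high is this saddle point? The calculation places there a barrier in electronic energy above the complex of the two partners at B3LYP-D3(BJ)/def2-SVP in the gas phase that comes to 14.9 kcal/mol. Beside it stands a barrier in electronic energy above the complex of the two partners at ωB97M-V/def2-TZVP//B3LYP-D3(BJ)/def2-SVP in the gas phase that comes to 16.7 kcal/mol. The blind forecast of 27.0 kcal/mol for the barrier in electronic energy above the complex of the two partners at B3LYP-D3(BJ)/def2-SVP in the gas phase came out 12.1 kcal/mol too high.

Do the two new bonds change together or one after the other? The stretch of the path offers one mark for each of them. C1-O6 reaches half of its change at 31% of the stretch of the path in which the bonds change, and C8-C5 reaches half of its change at 42% of that stretch. The blind forecast that C1-O6 would change before C8-C5 along the path has the numbers leaning in its favour: they put C1-O6 ahead, though not by enough on every measure for a firm call.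

Next in view is the product end of the stretch, with the same two bonds to read once more: 99% into the stretch of the path in which the bonds change, the electronic energy at B3LYP-D3(BJ)/def2-SVP in the gas phase stands at 25.8 kcal/mol below the complex of the two partners; C8-C5 is 1.59 Å long (bond order 0.93), C1-O6 is 1.38 Å long (0.99). The blind forecast that the path would run in two stages does not hold: the path has a single stage.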